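`N#Cc1cccc([C:2]2=[C:8](C(F)(F)F)[CH2:3][S:7](=O)(=O)[CH2:6]2)c1`

Notes to self on this ring. C2 carries an aryl ring with a cyano group on it, C8 carries a trifluoromethyl group, and C2 and C8 share the ring double bond. C3 and C6 are plain methylene ends, each bonded to S7, and S7 bears two oxygens. The ring has five atoms: C2, C8, C3, S7 and C6.

As drawn: `N#Cc1cccc([C:2]2=[C:8](C(F)(F)F)[CH2:3][S:7](=O)(=O)[CH2:6]2)c1>>N#Cc1cccc([C:2]([C:8](C(F)(F)F)=[CH2:3])=[CH2:6])c1.O=[S:7]=O`.

As drawn, from left to right, this step is a cheletropic loss of sulfur dioxide from a 3-sulfolene to a diene.

C3-S7 and C6-S7 break, C3-C8 rises to a double bond, C2-C6 rises to a double bond, and C8-C2 drops to a single bond.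

From the structures one would expect the aryl and trifluoromethyl groups to have a small effect on the barrier. The forecaster reasoned that groups on C2 and C8 should do little to the carbon-sulfur bonds at C3 and C6. The forecaster expected a barrier close to that of a plain cyclic sulfone, perhaps slightly under it. For the energy of the whole step, the forecaster reasoned that losing two carbon-sulfur bonds would outweigh one extra carbon-carbon pi bond and stronger sulfur-oxygen bonds. The forecaster expected a diene with these inner groups to gain little conjugation. The forecaster concluded that the step should be mildly uphill in electronic energy.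

Convention for these notes: the level is ωB97M-V/def2-TZVP//B3LYP-D3(BJ)/def2-SVP in the gas phase and the energies are given in electronic energy, unless something else is named; a barrier is counted from the reactant at its lowest located minimum.

On the climb itself, the calculation gives a barrier of 33.7 kcal/mol in electronic energy above the reactant at its lowest located minimum at ωB97M-V/def2-TZVP//B3LYP-D3(BJ)/def2-SVP in the gas phase. The blind forecast of 34.0 kcal/mol for the barrier in electronic energy above the reactant at its lowest located minimum at ωB97M-V/def2-TZVP//B3LYP-D3(BJ)/def2-SVP in the gas phase lies 0.3 kcal/mol over the calculated value and counts as a hit.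

Now the other kinds of energy. With zero-point energy included, the step has a barrier of 31.7 kcal/mol in electronic energy with zero-point energy above the reactant at its lowest located minimum at ωB97M-V/def2-TZVP//B3LYP-D3(BJ)/def2-SVP in the gas phase. Next on the list comes a barrier of 32.0 kcal/mol in enthalpy above the reactant at its lowest located minimum at ωB97M-V/def2-TZVP//B3LYP-D3(BJ)/def2-SVP in the gas phase. The harmonic treatment then gives a barrier of 31.0 kcal/mol in free energy (harmonic, 1 atm) above the reactant at its lowest located minimum at ωB97M-V/def2-TZVP//B3LYP-D3(BJ)/def2-SVP in the gas phase. Treating the low modes after Grimme gives a barrier of 31.4 kcal/mol in free energy (low modes after Grimme, 1 atm) above the reactant at its lowest located minimum at ωB97M-V/def2-TZVP//B3LYP-D3(BJ)/def2-SVP in the gas phase.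

The standard state of a free energy for dissolved species is the reference concentration at which each species is counted, on the molar scale in place of a reference pressure.

On that footing the harmonic treatment gives a barrier of 31.0 kcal/mol in free energy (harmonic, 1 M) above the reactant at its lowest located minimum at ωB97M-V/def2-TZVP//B3LYP-D3(BJ)/def2-SVP in the gas phase. The Grimme treatment gives a barrier of 31.4 kcal/mol in free energy (low modes after Grimme, 1 M) above the reactant at its lowest located minimum at ωB97M-V/def2-TZVP//B3LYP-D3(BJ)/def2-SVP in the gas phase.

Now the same geometries at other levels. With the saddle point and the minima on both sides kept as optimised at B3LYP-D3(BJ)/def2-SVP, the barrier in electronic energy above the reactant at its lowest located minimum in the gas phase comes to 19.6 kcal/mol at B3LYP-D3(BJ)/def2-SVP, 23.8 kcal/mol at B3LYP/6-31G(d), 23.0 kcal/mol at B3LYP-D3(BJ)/6-31G(d), 34.8 kcal/mol at ωB97X-D/def2-TZVP and 33.7 kcal/mol at ωB97M-V/def2-TZVP. Against the geometry's own level, going from B3LYP-D3(BJ)/def2-SVP to B3LYP/6-31G(d)//B3LYP-D3(BJ)/def2-SVP, in electronic energy in the gas phase, raises the barrier, counted from the reactant at its lowest located minimum, by 4.3 kcal/mol. Next, going from B3LYP-D3(BJ)/def2-SVP to B3LYP-D3(BJ)/6-31G(d)//B3LYP-D3(BJ)/def2-SVP, in electronic energy in the gas phase, raises the barrier, counted from the reactant at its lowest located minimum, by 3.4 kcal/mol. Then going from B3LYP-D3(BJ)/def2-SVP to ωB97X-D/def2-TZVP//B3LYP-D3(BJ)/def2-SVP, in electronic energy in the gas phase, raises the barrier, counted from the reactant at its lowest located minimum, by 15.2 kcal/mol.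

Continuum solvent comes last. Going from the gas phase to a conductor-like polarizable continuum model of acetonitrile at B3LYP-D3(BJ)/def2-SVP, in electronic energy, raises the barrier, counted from the reactant at its lowest located minimum, by 2.0 kcal/mol. Then going from the gas phase to the SMD (solvation model based on density) continuum model of acetonitrile at B3LYP-D3(BJ)/def2-SVP, in electronic energy, raises the barrier, counted from the reactant at its lowest located minimum, by 2.6 kcal/mol. For the other solvent, going from the gas phase to a conductor-like polarizable continuum model of toluene at B3LYP-D3(BJ)/def2-SVP, in electronic energy, raises the barrier, counted from the reactant at its lowest located minimum, by 1.2 kcal/mol. With its second model, going from the gas phase to the SMD (solvation model based on density) continuum model of toluene at B3LYP-D3(BJ)/def2-SVP, in electronic energy, raises the barrier, counted from the reactant at its lowest located minimum, by 1.7 kcal/mol.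

Where the step leads. The path has a reaction energy in electronic energy between the minima at the two ends of the path at ωB97M-V/def2-TZVP//B3LYP-D3(BJ)/def2-SVP in the gas phase that comes to 11.4 kcal/mol. The geometry's own level has a reaction energy in electronic energy between the minima at the two ends of the path at B3LYP-D3(BJ)/def2-SVP in the gas phase that comes to -0.3 kcal/mol. The products have a reaction energy in electronic energy between the separate, relaxed molecules of the two sides at ωB97M-V/def2-TZVP//B3LYP-D3(BJ)/def2-SVP in the gas phase that comes to 15.6 kcal/mol. The blind forecast of 14.0 kcal/mol for the reaction energy in electronic energy between the separate, relaxed molecules of the two sides at ωB97M-V/def2-TZVP//B3LYP-D3(BJ)/def2-SVP in the gas phase lies 1.6 kcal/mol under the calculated value and counts as a hit.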